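I start with what is drawn. The diene is `N#C[c:4]1[cH:1][cH:3]o[cH:2]1`, a five-membered ring with one oxygen. The cyano group sits on C4. C2 and C3 flank the ring oxygen and each carries a hydrogen. The partner is `O=C(C(F)(F)F)[CH:5]=[CH2:9]`. C5 bears the ketone with its trifluoromethyl group, and C9 is the bare methylene end.

Now the bonds. C3-C5 forms and C2-C9 forms. C1-C4 rises to a double bond. C5-C9 drops to a single bond. The reacting atoms make a ring of six at the saddle point, exo, with the enone s-cis. The product is `N#CC1=C[C@H]2O[C@@H]1C[C@@H]2C(=O)C(F)(F)F`, with the oxygen as a bridge.

What would one expect from this alone? The forecaster reasoned that the cyano group would pull density out of the diene and slow the pairing somewhat. It reasoned that the trifluoromethyl ketone would pull density from the alkene and help the addition. The forecaster judged that the exo arrangement would leave the climb above the smallest possible one. For the energy of reaction, the forecaster argued that the diene's ring stabilisation would be given up. It thought a bicyclic frame would cost something as well, and that the cyano group would add a further cost. The driving force should therefore be limited.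

I need an energy now, and a convention for it: what follows is electronic energy at ωB97M-V/def2-TZVP on geometries from B3LYP-D3(BJ)/def2-SVP in the gas phase wherever nothing else is named, with each barrier counted from the separated molecules. For the saddle point the calculation finds a barrier in electronic energy above the separated molecules at ωB97M-V/def2-TZVP//B3LYP-D3(BJ)/def2-SVP in the gas phase that comes to 16.4 kcal/mol. On that climb, the blind forecast of 16.0 kcal/mol for the barrier in electronic energy above the separated molecules at ωB97M-V/def2-TZVP//B3LYP-D3(BJ)/def2-SVP in the gas phase lies 0.4 kcal/mol under the calculated value and counts as a hit. The two sides of the reaction are separated by a reaction energy in electronic energy between the separate, relaxed molecules of the two sides at ωB97M-V/def2-TZVP//B3LYP-D3(BJ)/def2-SVP in the gas phase that comes to -13.6 kcal/mol. The blind forecast of -11.0 kcal/mol for the reaction energy in electronic energy between the separate, relaxed molecules of the two sides at ωB97M-V/def2-TZVP//B3LYP-D3(BJ)/def2-SVP in the gas phase lies 2.6 kcal/mol over the calculated value.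

The same saddle point carries other numbers. I go kind by kind. Zero-point energy comes next: going from electronic energy to electronic energy with zero-point energy at B3LYP-D3(BJ)/def2-SVP in the gas phase raises the barrier, counted from the separated molecules, by 1.5 kcal/mol. Then enthalpy. The enthalpy of activation is the heat content of the saddle point minus that of the starting molecules, thermal terms included. Here going from electronic energy to enthalpy at B3LYP-D3(BJ)/def2-SVP in the gas phase moves the barrier, counted from the separated molecules, by 0.8 kcal/mol, which counts as about the same. Free energy is the next stop, where going from electronic energy to free energy (harmonic, 1 atm) at B3LYP-D3(BJ)/def2-SVP in the gas phase raises the barrier, counted from the separated molecules, by 14.9 kcal/mol. That leaves a barrier in free energy (harmonic, 1 atm) above the separated molecules at ωB97M-V/def2-TZVP//B3LYP-D3(BJ)/def2-SVP in the gas phase that comes to 31.3 kcal/mol. I change the standard state and get a barrier in free energy (harmonic, 1 M) above the separated molecules at ωB97M-V/def2-TZVP//B3LYP-D3(BJ)/def2-SVP in the gas phase that comes to 29.4 kcal/mol. I treat the low modes differently and arrive at a barrier in free energy (low modes after Grimme, 1 atm) above the separated molecules at ωB97M-V/def2-TZVP//B3LYP-D3(BJ)/def2-SVP in the gas phase that comes to 32.0 kcal/mol. With both changes made, the optimised structures yield a barrier in free energy (low modes after Grimme, 1 M) above the separated molecules at ωB97M-V/def2-TZVP//B3LYP-D3(BJ)/def2-SVP in the gas phase that comes to 30.2 kcal/mol.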